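In `Fc1cccc([C:2]2=[CH:1][CH:4]=[CH:9][C@@H:5]2[SiH3:8])c1>>Fc1cccc([C@@:2]2([SiH3:8])[CH:1]=[CH:4][CH:9]=[CH:5]2)c1`, the bond to be made is Si8-C2 and the bond to be broken is Si8-C5. As drawn, from left to right, this step is a [1,5]-sigmatropic shift of a silyl group around a cyclopentadiene ring. The reactant is a cyclopentadiene whose five ring atoms run C2, C1, C4, C9, C5 and close back onto C2. Its two ring double bonds are C2-C1 and C4-C9, joined through the single bond C1-C4. C5 is the one saturated ring carbon: it is bonded to C9 and C2 and carries a hydrogen and the silyl group, whose silicon, Si8, bears three hydrogens. C1, C4 and C9 each carry one hydrogen. C2 is an alkene carbon that carries a phenyl ring in place of a hydrogen, and that ring has a fluorine meta to the point of attachment. The aryl ring and its fluorine stay outside the bond changes as drawn. C5 and C2 are neighbours in the five-membered ring, joined by a single bond on both sides of the arrow. Besides the two silicon bonds, four ring bonds change. C5-C9 rises to a double bond, C1-C4 rises to a double bond, C2-C1 drops to a single bond and C4-C9 drops to a single bond. The product is again a cyclopentadiene, with C1-C4 and C5-C9 as its new double bonds. Its saturated ring carbon is now C2, which bears the silyl group and the aryl ring, while C5 keeps its hydrogen and is now an alkene carbon. Counted from the reactant at its lowest located minimum: electronic energies, gas phase, geometries from B3LYP-D3(BJ)/def2-SVP throughout. From B3LYP-D3(BJ)/def2-SVP to B3LYP-D3(BJ)/def2-TZVP this step's barrier goes from 17.1 kcal/mol to 16.7 kcal/mol: by -0.4 kcal/mol. Its class, 212 steps computed alike, has a median of -0.1 kcal/mol for that change, with eight of ten from -0.5 kcal/mol to +0.3 kcal/mol: this step lies inside that span. A small median move, -0.1 kcal/mol: on a next step of this class computed alike allow for 0.4 kcal/mol around the barrier at B3LYP-D3(BJ)/def2-SVP with the median added: so near the sum came to the barrier at B3LYP-D3(BJ)/def2-TZVP in eight of ten or more of these steps. On this step itself 17.1 kcal/mol with the median added gives 17.0 kcal/mol, 0.3 kcal/mol from the 16.7 kcal/mol at B3LYP-D3(BJ)/def2-TZVP: within that allowance.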